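In this case the azide `[N-:5]=[N+:2]=[N:4]c1ccccc1Cl` carries a benzene ring on N4, and that ring bears a chlorine on the carbon adjacent to the one bonded to N4. N2 is the central nitrogen of the chain, and N5 is its terminal nitrogen, with no substituent. The alkene `[CH2:1]=[CH:6][Se]C` carries a selenium atom on C6, and that selenium bears a methyl group; the other alkene carbon, C1, is a methylene end. The step as drawn reads `Clc1ccccc1[N:4]=[N+:2]=[N-:5].C[Se][CH:6]=[CH2:1]>>C[Se][C@@H:6]1[N:5]=[N:2][N:4](c2ccccc2Cl)[CH2:1]1`. The step drawn here, read from left to right, is a 1,3-dipolar cycloaddition of an azide to an alkene.

Two bonds form, N4-C1 and N5-C6. The drawing thus pairs the nitrogen that bears the ring with the methylene end, and the terminal nitrogen with the carbon that bears selenium. C1-C6 drops to a single bond, and so does N4-N2. The product `C[Se][C@H:6]1[CH2:1][N:4](c2ccccc2Cl)[N:2]=[N:5]1` holds a five-membered ring of three nitrogens and two carbons, with the chlorinated ring on one nitrogen and the selenium group on a ring carbon. In the product C6 is a stereocentre, bonded to selenium, N5, C1 and a hydrogen, and the drawing shows one configuration of it. Both substituents appear unchanged on the two sides of the drawing. The connections can be read from these structures; the height of the path and the timing of the two new bonds have to come from the calculation.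

In what comes, unless the sentence names something else, read every energy as electronic energy at B3LYP-D3(BJ)/def2-SVP in the gas phase and every barrier as measured from the complex of the two partners. Bond orders are Wiberg bond orders in the IAO basis.

The atoms to look at are N4 with C1 and N5 with C6. Along the computed path, the point at 2% of the stretch of the path in which the bonds change has an electronic energy at B3LYP-D3(BJ)/def2-SVP in the gas phase of 9.6 kcal/mol above the complex of the two partners, with 2.50 Å for N4-C1 (bond order 0.06), 2.62 Å for N5-C6 (0.05).

Where does the transition state lie on the stretch in which these bonds change? 46% of the stretch of the path in which the bonds change lies before the transition state. At N4-C1 and N5-C6, the point at 46% of the stretch of the path in which the bonds change has an electronic energy at B3LYP-D3(BJ)/def2-SVP in the gas phase of 20.1 kcal/mol above the complex of the two partners, with 2.10 Å for N4-C1 (bond order 0.36), 2.14 Å for N5-C6 (0.37). The two forming bonds have made 37% of their change in bond order at the transition state, on average: by that measure (under 40% early, over 60% late) it is early; where it lies on the way, in per cent of the stretch, is another measure. The calculation gives a barrier of 20.1 kcal/mol above the complex of the two partners, in electronic energy at B3LYP-D3(BJ)/def2-SVP in the gas phase for this step. Beside it stands a barrier of 22.8 kcal/mol above the complex of the two partners, in electronic energy at ωB97M-V/def2-TZVP//B3LYP-D3(BJ)/def2-SVP in the gas phase.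

Do N4-C1 and N5-C6 change together, or one after the other? Along the path N5-C6 and N4-C1 change together. At the transition state, N5-C6 and N4-C1 are about equally far along at the transition state. N4-C1 is half changed at 55% of the stretch of the path in which the bonds change, and N5-C6 is half changed at 55% of that stretch. Along the path the bonds change in one stage.

At 46% of the stretch of the path in which the bonds change, the path is not yet at its end: the energy there lies 38.6 kcal/mol above the minimum at the product end of the path. For the step as a whole, the computed result is a reaction energy that comes to -18.5 kcal/mol between the minima at the two ends of the path, in electronic energy at B3LYP-D3(BJ)/def2-SVP in the gas phase.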